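The 1,3-dioxolan-2-yl member: `C[C@@H:1](C1OCCO1)[C:6](=O)[CH:7]=[N+:2]=[N-:8]>>C[C@@H:1](C1OCCO1)[CH:7]=[C:6]=O.[N:2]#[N:8]`

The benzyl member: `C[C@@H:1](Cc1ccccc1)[C:6](=O)[CH:7]=[N+:2]=[N-:8]>>C[C@@H:1](Cc1ccccc1)[CH:7]=[C:6]=O.[N:2]#[N:8]`

The pair shown is made of two reactions of a single class: each time, from left to right as drawn, a Wolff rearrangement.

The one change between the two structures is the group on C1: the 1,3-dioxolan-2-yl member carries a 1,3-dioxolan-2-yl group there, the benzyl member a benzyl group. On the left-hand side of each reaction stands one molecule, a diazo ketone. Its carbonyl carbon C6 is bonded to C1 and to C7, and C7 carries the diazo unit of N2 and N8. On the right-hand side stand two molecules. One is a ketene, in which C1 is bonded to C7, C7 is doubly bonded to C6, and C6 is doubly bonded to oxygen. The other is dinitrogen, made of N2 and N8. The same bonds change in both members. The new bond is C1-C7. C1-C6 is lost, and C7-N2 breaks. C6-C7 rises to a double bond. N2-N8 is drawn double on the left-hand side and triple on the right-hand side. On both sides the changed group sits directly on C1, an atom whose bonds change. Its neighbour across C1 is C6 on the left-hand side and C7 on the right-hand side.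

Neither kind of energy has structures of its own: structures and harmonic frequencies are those of B3LYP-D3(BJ)/def2-SVP; reaction energies are ranked with their signs, the more negative being the lower, and not ranked at 1.0 kcal/mol or less apart; for both members the reaction energy is taken between the separate, relaxed molecules of the two sides, right-hand side less left-hand side; only the kind of energy changes; level and medium stay B3LYP-D3(BJ)/def2-SVP and the gas phase; free energy is meant at 298.15 K, with each molecule as an ideal gas at 1 atm; two product molecules have more free motion than the one reactant had, and only the free energy counts that gain of entropy. The 1,3-dioxolan-2-yl member's reaction energy in electronic energy amounts to -23.1 kcal/mol, the benzyl member's to -20.7 kcal/mol; the two differ by 2.4 kcal/mol, with the 1,3-dioxolan-2-yl member the lower. The reaction energies in free energy are -35.6 kcal/mol (the 1,3-dioxolan-2-yl member) and -33.2 kcal/mol (the benzyl member), so that the 1,3-dioxolan-2-yl member lies 2.4 kcal/mol lower. The difference, the benzyl member's reaction energy less the 1,3-dioxolan-2-yl member's, is what a formal exchange would cost or give: the benzyl member's reaction forwards together with the 1,3-dioxolan-2-yl member's backwards. Between electronic energy and free energy the shifts in reaction energy are -12.5 kcal/mol for the 1,3-dioxolan-2-yl member, -12.5 kcal/mol for the benzyl member: the difference stays at +2.4 kcal/mol, the same to the tenth. In this class, where 135 pairs of 108 reactions are counted, a reaction energy shifts by 12.5 kcal/mol in the median, a difference by 0.4 kcal/mol (sizes only); eight in ten differences change by 0.7 kcal/mol at most; 63 pairs can be ranked in electronic energy, and in free energy the ranking is unchanged in 48, reversed in none and lost, as too close, in 15; the pairs counted for the class include this pair. For one more pair from the class, the difference in electronic energy is kept as the estimate in free energy, with 0.7 kcal/mol either way covering eight cases out of ten; the ranking is kept in 48 of 63 ranked pairs; a difference changes by 0.4 kcal/mol in the median, a reaction energy on its own shifts by 12.5 kcal/mol: at least twice as much; the 0.7 kcal/mol reflects how the differences scatter, not how accurate the harmonic treatment is. In this pair the difference is the same to the tenth at both settings, within the rule's 0.7 kcal/mol; the ranking is the same both times: the 1,3-dioxolan-2-yl member lies lower in electronic energy and in free energy.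

How often such an estimate holds was counted on some computed cases of the class; for further cases it may hold less often.

For steps of this kind the more reliable ωB97M-V/def2-TZVP puts the electronic reaction energy about 11 kcal/mol lower than B3LYP-D3(BJ)/def2-SVP does.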